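How high is the barrier when this bicyclic adduct gives up carbon dioxide, and what margin should I keep for a further step of its class? In `C[C@:11]12[CH:1]=[CH:7][C@H:4]([C:5](=O)[O:9]1)[CH:10]=[C:6]2CO>>C[c:11]1[cH:1][cH:7][cH:4][cH:10][c:6]1CO.O=[C:5]=[O:9]`, the reacting carbon C11 carries a methyl group and its neighbour C6 a hydroxymethyl group, while the reacting carbon C4 carries a hydrogen. The step drawn here, read from left to right, is a retro-Diels-Alder loss of carbon dioxide from the bicyclic adduct of a 2-pyrone and an alkyne. The reactant has two bridgehead carbons, C11 and C4, linked by three bridges of two atoms each. One bridge is C1 and C7, joined by a double bond; a second is C6 and C10, also joined by a double bond. The third is the ester link: O9 stands on C11, and C5, which bears the carbonyl oxygen, stands on C4. Two bonds break, C4-C5 and C11-O9, and that frees the third bridge as `O=[C:5]=[O:9]`, in which O9-C5 rises to a double bond. The six remaining carbons form the benzene ring of `C[c:11]1[cH:1][cH:7][cH:4][cH:10][c:6]1CO`, where C4-C7, C4-C10, C1-C11 and C11-C6 gain double-bond character. C4 is now a ring carbon bearing one hydrogen, and C11 a ring carbon bearing the methyl group, next to the hydroxymethyl group on C6. In this class one molecule passes through the saddle point; its barriers here are measured from the reactant at its lowest located minimum, at B3LYP-D3(BJ)/def2-SVP, gas phase, on that level's own geometries and harmonic frequencies. No vibration is ever at rest; what all of them keep at absolute zero is the zero-point energy, and its change enters the barrier. This step's barrier goes from 11.9 kcal/mol in electronic energy to 10.3 kcal/mol with zero-point energy: by -1.6 kcal/mol. Counted over 356 of the class's steps, the correction has a median of -1.7 kcal/mol; the middle four fifths reach from -1.9 kcal/mol to -1.5 kcal/mol; the step told here lies inside that range. A margin of 0.2 kcal/mol around the electronic barrier less 1.7 kcal/mol took in at least four in five of these steps: keep it for a further step. Here: 10.2 kcal/mol with the median correction, 10.3 kcal/mol by the calculation: 0.1 kcal/mol apart, inside the margin.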